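I start at the reactant end, with every bond still as drawn. The molecule is `CC[N:4]1C[C@H:1]1C`. I see a ring of three atoms: the nitrogen N4, a methylene carbon, and C1. N4 carries an ethyl group. C1 carries a methyl group and the hydrogen H1. N4 and C1 are direct neighbours in the ring.

Now the product, `CC[NH+:4]1C[C-:1]1C`. The ring is still there. The former H1 now stands on N4, which is drawn with a positive formal charge. C1 has given up its hydrogen and is drawn with a negative formal charge. So I count two changes. C1-H1 breaks. N4-H1 forms. Nothing else in the drawing is touched.

The reacting atoms are C1, N4 and H1. They make a ring of three atoms at the transition state. The hydrogen passes from one ring atom to the one next to it.

I write down what is open. Where on the path does the transition state lie? Do the two bonds change in one go or in separate stages? How high is the barrier?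

I need conventions before I read anything. For the bonds, the charges are IAO charges and the bond orders are of Wiberg's kind, in the IAO basis. For the energies, energies are given in electronic energy at B3LYP-D3(BJ)/def2-SVP in the gas phase, unless something else is named, and a barrier is counted from the minimum at the reactant end of the path.

I walk forward from the reactant end. I stop at a point on the way up and look at H1 between its two partners. The calculation gives that at 29% of the stretch of the path in which the bonds change the electronic energy at B3LYP-D3(BJ)/def2-SVP in the gas phase is 72.2 kcal/mol above the minimum at the reactant end of the path, with N4-H1 at 1.41 Å (bond order 0.23), C1-H1 at 1.21 Å (0.69).

Next I want the top itself. According to the calculation, the transition state comes at 52% of the stretch of the path in which the bonds change. In terms of the bonds, judged by how far the bond changes have come, the transition state is central. That settles my question on the place of the transition state.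

Now the question of stages. I ask where each bond passes its midpoint. The calculation gives that C1-H1 is half changed at 46% of the stretch of the path in which the bonds change, and that N4-H1 is half changed at 48% of that stretch. On the shape of the whole change, along the path the bonds change in one stage.

I move on, past the top, toward the product end. Again I look at H1 and its two distances, and at the energy there. The calculation finds that at 73% of the stretch of the path in which the bonds change the electronic energy at B3LYP-D3(BJ)/def2-SVP in the gas phase is 75.2 kcal/mol above the minimum at the reactant end of the path, with N4-H1 at 1.08 Å (bond order 0.69), C1-H1 at 1.52 Å (0.21).

One question is left, the height. For the path itself the calculation gives a barrier of 77.2 kcal/mol in electronic energy above the minimum at the reactant end of the path at B3LYP-D3(BJ)/def2-SVP in the gas phase. On the same geometries, the second calculation gives a barrier of 75.3 kcal/mol in electronic energy above the minimum at the reactant end of the path at ωB97M-V/def2-TZVP//B3LYP-D3(BJ)/def2-SVP in the gas phase.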